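The reactant side holds two molecules, `O[C:6]1([OH:1])CC[NH:9]1` and `C[N:8]=[CH2:5]`: a four-membered ring of three carbons and one nitrogen whose carbon next to nitrogen carries two hydroxyl groups, and an imine with a methyl group on nitrogen and a terminal methylene. The product `C[N:8]([CH3:5])[NH:9]CC[C:6](O)=[O:1]` is an open chain with a carboxylic acid group and a hydrazine unit. C5-H1 and N8-N9 form; O1-H1 and N9-C6 break. In the calculation, where the path begins, the two partners lie side by side in one complex.

Bond by bond, the Wiberg order (IAO basis, at B3LYP-D3(BJ)/def2-SVP) at the reactant end of the path, then at the transition state, then at the product end: C5-H1 0.00, 0.50, 0.95; N8-N9 0.00, 0.52, 1.01; O1-H1 0.73, 0.37, 0.00; N9-C6 0.95, 0.76, 0.01; C6-O1 1.02, 1.21, 1.79; C5-N8 1.98, 1.28, 1.01. The hydroxyl hydrogen H1 passes from O1 to the methylene carbon C5, while the ring opens at the link between the ring nitrogen N9 and the diol carbon C6; among the bonds that form or break the one furthest along at the transition state is C5-H1, which forms, at 53% of its change in bond order; the one least far along is N9-C6, which breaks, at 20%. A synchronicity of 1 would mean that the bonds that form or break (C5-H1, N8-N9, O1-H1 and N9-C6) have all gone through the same share of their change in bond order at the transition state; it is 0.82, and the bonds that only change their order are not counted in it.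

Atom by atom, the IAO charge, at B3LYP-D3(BJ)/def2-SVP, in e at the reactant end of the path, the transition state, the product end: H1 0.32, 0.26, 0.16; O1 -0.56, -0.57, -0.46; C6 0.51, 0.52, 0.54; N9 -0.46, -0.25, -0.32; N8 -0.20, -0.13, -0.16; C5 -0.10, -0.36, -0.27. C5 is the methylene carbon of the imine, doubly bonded to N8 in the drawing and the atom that receives H1; on the way to the transition state C5 has become more negative by 0.26 e: the largest such shift among the named atoms. N9 is the ring nitrogen, which bears one hydrogen and sits between a ring methylene and C6, and it is the atom that bonds to the imine nitrogen N8; on the way to the transition state N9 has become more positive by 0.21 e: the largest such shift among the named atoms. Reactant end of the path, transition state, product end: in that order, the sum of the Wiberg orders of the changing bonds that end at one atom: C5 (C5-H1 and C5-N8): 1.98, 1.78, 1.96, the transition state's the lowest of the three; N9 (N8-N9 and N9-C6): 0.95, 1.28, 1.02, the transition state's the highest of the three. The reacting atoms H1, O1, C6, N9, N8 and C5 form a ring of six atoms at the transition state, for which the computation gives a barrier of 57.2 kcal/mol in electronic energy above the separated molecules at ωB97M-V/def2-TZVP//B3LYP-D3(BJ)/def2-SVP in the gas phase.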